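`COc1cccc([C:2]2=[C:6](C)[CH2:4]S[CH2:1]2)c1>>COc1cccc(-[c:2]2[c:6](C)[cH:4]s[cH:1]2)c1.[H][H]`

`COC(=O)O[C:2]1=[C:6](C)[CH2:4]S[CH2:1]1>>COC(=O)O[c:2]1[c:6](C)[cH:4]s[cH:1]1.[H][H]`

One class holds both reactions shown: taken from left to right as drawn, either one is a loss of dihydrogen from a five-membered ring (a 1,4-elimination across the ring).

The 3-methoxyphenyl member and the methoxycarbonyloxy member share one five-membered ring on the left-hand side, built from a sulfur atom and four carbons, with one double bond and a methyl group on a carbon of that double bond. The sulfur atom is bonded to the methylene carbons C1 and C4; C1 carries H1 and C4 carries H4. C1 is bonded to C2, C4 is bonded to C6, and the methyl group stands on C6. The right-hand side of each reaction holds two molecules: a thiophene ring and dihydrogen. The new bond between hydrogens is H4-H1, and H4-C4 and C1-H1 are gone. C4-C6 and C2-C1 each rise to a double bond, and C6-C2 drops to a single bond. The one group that is changed stands on C2: a 3-methoxyphenyl group, bonded through a ring carbon, in the 3-methoxyphenyl member, and a methoxycarbonyloxy group, bonded through oxygen, in the methoxycarbonyloxy member. On both sides it sits directly on C2, an end of C6-C2 and of C2-C1. C2 stands next to C1, and C6 stands between C2 and C4.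

The four numbers rest on the structures optimised at B3LYP-D3(BJ)/def2-SVP; one definition serves both members: right-hand side less left-hand side, taken between the separate, relaxed molecules of the two sides; gas phase and electronic energy are common to the four reaction energies; lower means more negative or less positive, and a lower member is named only where the two differ by more than 1.0 kcal/mol.

The reaction energies at M06-2X/def2-TZVP are 15.0 kcal/mol (the 3-methoxyphenyl member) and 16.4 kcal/mol (the methoxycarbonyloxy member); the two differ by 1.4 kcal/mol, with the 3-methoxyphenyl member the lower.

At ωB97M-V/def2-TZVP the reaction energy of the 3-methoxyphenyl member is 16.6 kcal/mol and that of the methoxycarbonyloxy member 18.3 kcal/mol, so that the 3-methoxyphenyl member lies 1.7 kcal/mol lower.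

On paper, the methoxycarbonyloxy member's reaction forwards and the 3-methoxyphenyl member's backwards add up to an exchange, whose energy is the methoxycarbonyloxy member's reaction energy less the 3-methoxyphenyl member's.

On going from M06-2X/def2-TZVP to ωB97M-V/def2-TZVP the reaction energy of the 3-methoxyphenyl member shifts by +1.6 kcal/mol, the one of the methoxycarbonyloxy member by +1.9 kcal/mol: the difference goes from +1.4 kcal/mol to +1.7 kcal/mol, a change of 0.3 kcal/mol.

The count for this class covers 247 pairs built from 215 reactions: the median sizes are 1.5 kcal/mol for the shift of a reaction energy and 0.1 kcal/mol for the change of a difference; in eight pairs out of ten the change stays at 0.2 kcal/mol or less; 104 pairs can be ranked at M06-2X/def2-TZVP, and at ωB97M-V/def2-TZVP the ranking is unchanged in 100, reversed in none and lost, as too close, in 4; the pairs counted for the class include this pair.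

Given a further pair from this class, the difference at M06-2X/def2-TZVP is kept as the estimate at ωB97M-V/def2-TZVP, with 0.2 kcal/mol either way covering eight cases out of ten; the ranking is kept in 100 of 104 ranked pairs; single reaction energies are shifted at least twice as much, 1.5 kcal/mol against 0.1 kcal/mol in the median; agreement between the two settings is counted; the accuracy of either level is a separate matter.

For this pair the rule is off by 0.3 kcal/mol, a miss outside the 0.2 kcal/mol that covers eight pairs in ten; the ranking is the same both times: the 3-methoxyphenyl member lies lower at M06-2X/def2-TZVP and at ωB97M-V/def2-TZVP.

How often such an estimate holds was counted on some computed cases of the class; for further cases it may hold less often.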